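`COC(=O)Oc1cccc[c:5]1[N+:9]#[C-:8]`

C5-C8 has to be made and C5-N9 has to be broken in `COC(=O)Oc1cccc[c:5]1[N+:9]#[C-:8]>>COC(=O)Oc1cccc[c:5]1[C:8]#[N:9]`, but what does each side of this step look like?

As drawn, from left to right, this step is a rearrangement of an isocyanide to a nitrile.

The reactant is built on a benzene ring of six carbons, with two groups on neighbouring ring carbons. One group is a methyl carbonate, joined to the ring through a single oxygen; that oxygen leads to a carbonyl carbon, which also carries a methoxy group. The other group is an isocyano group, whose nitrogen, N9, is the atom bonded to the ring at C5. N9 carries a formal positive charge and is triple-bonded to C8, the terminal atom of the group, which carries a formal negative charge. C5 has two ring neighbours, and one of them is the carbon that holds the carbonate oxygen. On the product side, C5-C8 is the new bond and the ring carbon C5 holds a cyano group through its carbon. C8 is triple-bonded to N9, and N9 is now the terminal atom. Neither of these two atoms carries a formal charge in the product. The product is a methyl aryl carbonate with the cyano group on the ring carbon next to the one that holds the carbonate oxygen.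

The two levels differ in how the energy is computed, not in the structures: the geometries are those of B3LYP-D3(BJ)/def2-SVP; by reaction energy is meant the difference between the reactant and the product, each at its lowest located minimum; the comparison is of electronic energies in the gas phase. For this step the calculation gives a reaction energy of -19.6 kcal/mol at B3LYP-D3(BJ)/def2-SVP and of -21.1 kcal/mol at B3LYP-D3(BJ)/def2-TZVP: the reaction energy shifts by -1.5 kcal/mol. In this class, with 192 steps counted, the median shift is -1.6 kcal/mol, with eight of ten between -1.7 kcal/mol and -1.3 kcal/mol; among those counted, this step lies inside that span. For a further step of this class, take 1.6 kcal/mol off the value at B3LYP-D3(BJ)/def2-SVP, and the result estimates that step's reaction energy at B3LYP-D3(BJ)/def2-TZVP, allowing 0.3 kcal/mol, that span's farthest reach from its median; the margin is on the shift between the two levels alone, not on how accurate either level is. For this step the rule yields -19.6 kcal/mol less 1.6 kcal/mol, that is -21.2 kcal/mol; the calculation at B3LYP-D3(BJ)/def2-TZVP has -21.1 kcal/mol; the difference, 0.1 kcal/mol, is inside the margin.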